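Three bonds have to change in `Clc1ccccc1[S@:9]([S:7][CH3:8])=[O:1]>>[CH2:8]=[S:7].Clc1ccccc1[S:9][OH:1]`: H8-O1 has to form, while H8-C8 and S7-S9 have to break. The step drawn here, read from left to right, is a syn elimination of a thiosulfinate over five centres, giving a thiocarbonyl compound and a sulfenic acid.

In the reactant `Clc1ccccc1[S@:9]([S:7][CH3:8])=[O:1]`, S9 is bonded to the chlorinated benzene ring, to O1 and to S7, and S7 is bonded to C8, a methyl carbon that carries H8. The chlorine stands on the ring carbon next to the one bonded to S9. C8 and O1 are linked through the chain of S7 and S9, so the reacting atoms H8, C8, S7, S9 and O1 form a ring of five atoms at the transition state. The right-hand side of the reaction holds two species, `[CH2:8]=[S:7]` and `[OH:1][S:9]c1ccccc1Cl`. C8-S7 rises to a double bond, and S9-O1 drops to a single bond. In the second species S9 keeps the benzene ring and O1 carries the former H8.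

The drawing says which atoms end up bonded; it leaves open how high the path climbs, where its transition state lies and in what order the bonds change. In what follows, energies are given in electronic energy at B3LYP-D3(BJ)/def2-SVP in the gas phase and a barrier is counted from the minimum at the reactant end of the path, unless something else is named. As for the bonds, by bond order is meant the Wiberg bond order in the IAO basis, by charge the IAO charge.

For H8, C8, O1 and the S7-S9 link, the calculation finds that at 1% of the stretch of the path in which the bonds change, the electronic energy at B3LYP-D3(BJ)/def2-SVP in the gas phase is 1.6 kcal/mol above the minimum at the reactant end of the path, with H8-O1 at 1.98 Å (bond order 0.06), H8-C8 at 1.11 Å (0.90), S7-S9 at 2.31 Å (0.69). Return to H8 and S7-S9: at 50% of that stretch the energy is 14.7 kcal/mol, with H8-O1 at 1.40 Å (bond order 0.27), H8-C8 at 1.21 Å (0.64), S7-S9 at 2.58 Å (0.49). The path goes on beyond the point at 50% of that stretch: the energy there is still 2.7 kcal/mol above the minimum at the product end of the path. The step has a reaction energy that comes to 12.0 kcal/mol between the minima at the two ends of the path, in electronic energy at B3LYP-D3(BJ)/def2-SVP in the gas phase.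

Where does the transition state lie? The transition state comes at 57% of the stretch of the path in which the bonds change. How high is it? The calculation gives a barrier that comes to 17.5 kcal/mol above the minimum at the reactant end of the path, in electronic energy at B3LYP-D3(BJ)/def2-SVP in the gas phase. Beside it stands a barrier that comes to 28.4 kcal/mol above the minimum at the reactant end of the path, in electronic energy at ωB97M-V/def2-TZVP//B3LYP-D3(BJ)/def2-SVP in the gas phase. The path has a single stage.

How far have the three forming and breaking bonds come at the transition state? Early or late is judged here by the bond orders: on average the three forming and breaking bonds have come 58% of their way at the transition state (early under 40%, late over 60%), which makes it central; the place on the way, in per cent of the stretch, is a second measure. How do H8-C8 and H8-O1 compare there? H8-C8 and H8-O1 are about equally far along at the transition state. And S7-S9 beside H8-O1? H8-O1 and S7-S9 are about equally far along at the transition state. Do H8-C8 and H8-O1 change together or one after the other? Along the path H8-C8 and H8-O1 change together. And where does S7-S9 stand along the stretch? S7-S9 is half changed at 54% of the stretch of the path in which the bonds change. The def2-SVP basis is too small for the bonds of oxidised sulfur. This step's reaction energy is better taken from ωB97M-V/def2-TZVP, which on the same geometries gives +21.1 kcal/mol.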